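`C[C@H:8]1[CH:1]=[C:6](c2ccc(F)cc2)[CH2:3][C:4]1=[O:7]`

Read as drawn, the carbonyl carbon C4 of the ketone has C8, which carries a methyl group and one hydrogen, on one side and the methylene carbon C3 on the other: `C[C@H:8]1[CH:1]=[C:6](c2ccc(F)cc2)[CH2:3][C:4]1=[O:7]>>C/[CH:8]=[CH:1]\[C:6](c1ccc(F)cc1)=[CH2:3].[C-:4]#[O+:7]`. As drawn, from left to right, this step is a cheletropic loss of carbon monoxide from a cyclic ketone to a diene. The ketone is a five-membered carbocycle running C8, C1, C6, C3, C4, with a double bond between C1 and C6 and a para-fluorophenyl group on C6. C8 is its one stereocentre. The two bonds that hold C4 in the ring, C8-C4 and C3-C4, both break, and C4 departs with O7 as carbon monoxide, drawn with a triple bond, a negative formal charge on C4 and a positive one on O7. Among the four remaining ring carbons, C8-C1 rises to a double bond and C6-C3 rises to a double bond, while C1-C6 drops to a single bond. The diene is an open chain with C3 as its methylene end and the methyl group on C8. Its C8-C1 double bond is drawn cis, with the methyl group and C6 on the same side, and the diene has no stereocentre. One level serves throughout, B3LYP-D3(BJ)/def2-SVP, and the energies are electronic; barriers are heights above the reactant at its lowest located minimum; the structures are the gas-phase ones throughout, and a solvent model is laid on them in single-point calculations. This step has a barrier of 60.4 kcal/mol in a conductor-like polarizable continuum model of acetonitrile and one of 61.8 kcal/mol in the SMD (solvation model based on density) continuum model of acetonitrile, and the shift is +1.4 kcal/mol. With 453 steps of this class counted, the median shift of the barrier is +1.3 kcal/mol; eight of ten lie between +1.0 kcal/mol and +2.1 kcal/mol; this step belongs to those counted and lies within that span. Turning to a further step of this class, the class's rule gives that step's barrier in the SMD model of acetonitrile as the one in the conductor-like model of acetonitrile plus 1.3 kcal/mol, the margin being 0.8 kcal/mol (so far does the span reach from its median); that margin is on the change of model alone; with 0.8 kcal/mol of margin on 1.3 kcal/mol, eight cases of ten share the sign of the shift, while its size runs from +1.0 kcal/mol to +2.1 kcal/mol. With this step's own numbers the rule reads 60.4 kcal/mol plus 1.3 kcal/mol, or 61.7 kcal/mol, while the SMD model of acetonitrile gives 61.8 kcal/mol, a distance of 0.1 kcal/mol, inside the margin; with nothing added the gap would be 1.4 kcal/mol.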